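`[CH3:4][OH:6].C/[CH:3]=[N:2]/c1ccc(F)cc1`

Two bonds have to form, H4-C3 and H6-N2, and two have to break, H4-C4 and O6-H6, in the reaction `[CH3:4][OH:6].C/[CH:3]=[N:2]/c1ccc(F)cc1>>[CH2:4]=[O:6].C[CH2:3][NH:2]c1ccc(F)cc1`. As drawn, from left to right, this step is an uncatalysed transfer of two hydrogens from an alcohol to an imine.

The alcohol `[CH3:4][OH:6]` brings both hydrogens: H4 sits on the carbon C4 and H6 on the oxygen O6, and these two atoms are bonded to each other. The imine `C/[CH:3]=[N:2]/c1ccc(F)cc1` offers the two atoms that take them up, C3 and N2, joined by a double bond. C3 carries a methyl group and one hydrogen of its own, and N2 carries a six-membered ring with a fluorine atom at the ring position opposite N2. The hydrogen leaving carbon lands on carbon, and the hydrogen leaving oxygen lands on nitrogen. With both hydrogens gone, C4-O6 rises to a double bond and the alcohol has become `C=O`. With both hydrogens added, C3-N2 drops to a single bond and the imine has become the amine `CCNc1ccc(F)cc1`.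

The path of this step is what remains to follow. Unless something else is named, an energy here is an electronic energy at B3LYP-D3(BJ)/def2-SVP in the gas phase, and a barrier is counted from the complex of the two partners. Charges are IAO charges and bond orders are Wiberg bond orders in the IAO basis. Take H4 on C4 and H6 on O6, with C3 and N2 as the atoms that receive them: at 4% of the stretch of the path in which the bonds change the electronic energy at B3LYP-D3(BJ)/def2-SVP in the gas phase is 13.1 kcal/mol above the complex of the two partners, with H4-C3 at 1.92 Å (bond order 0.05), H6-N2 at 1.59 Å (0.16), H4-C4 at 1.11 Å (0.90), O6-H6 at 0.99 Å (0.72).

How high does the path climb from the complex of the two partners? The summit comes out as a barrier of 31.7 kcal/mol in electronic energy above the complex of the two partners at B3LYP-D3(BJ)/def2-SVP in the gas phase. Beside it stands a barrier of 37.5 kcal/mol in electronic energy above the complex of the two partners at ωB97M-V/def2-TZVP//B3LYP-D3(BJ)/def2-SVP in the gas phase.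

Where on the path does the transition state lie? The transition state comes at 48% of the stretch of the path in which the bonds change. Judged by how far the bond changes have come at the transition state, 52% on average (under 40% early, over 60% late), the transition state is central; the per cent of the stretch says where it lies on the way, which is another measure.

Do the two hydrogens move together or one after the other? Along the path O6-H6 changes before H4-C4, and along the path H6-N2 changes before H4-C4. For the two bonds at H6, O6-H6 reaches half of its change at 39% of the stretch of the path in which the bonds change, and H6-N2 reaches half of its change at 40% of that stretch. For the two bonds at H4, H4-C4 reaches half of its change at 55% of that stretch, and H4-C3 reaches half of its change at 56% of that stretch. Along the path the bonds change in one stage.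

How do the bonds at H6 stand against those at H4 at the transition state? At the transition state, H4-C4 is less advanced than O6-H6, and H6-N2 is further along than H4-C3 at the transition state. For the pair at each hydrogen, O6-H6 and H6-N2 are about equally far along at the transition state, and H4-C4 and H4-C3 are about equally far along at the transition state.

Now look at the same hydrogens from the side of C3 and N2: at 98% of the stretch of the path in which the bonds change the electronic energy at B3LYP-D3(BJ)/def2-SVP in the gas phase is 13.0 kcal/mol above the complex of the two partners, with H4-C3 at 1.12 Å (bond order 0.85), H6-N2 at 1.02 Å (0.85), H4-C4 at 1.87 Å (0.07), O6-H6 at 1.79 Å (0.05). The point at 98% of that stretch is not the path's end: its energy stands 11.1 kcal/mol above the minimum at the product end of the path. The step has a 1.9 kcal/mol reaction energy in electronic energy between the minima at the two ends of the path at B3LYP-D3(BJ)/def2-SVP in the gas phase.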